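`[BH3-:9][NH3+:1].COc1cccc([C:6](C(F)F)=[O:2])c1`

Before any energy, what do the drawings themselves settle? The partner `[BH3-:9][NH3+:1]` carries hydrogens on both B9 and N1. The ketone carbon C6 is double-bonded to O2 and bears a difluoromethyl group and an aryl ring. That ring is the one change: a 3-methoxyphenyl ring in `COc1cccc([C:6](=[O:2])C(F)F)c1`, a pentafluorophenyl ring in `[O:2]=[C:6](c1c(F)c(F)c(F)c(F)c1F)C(F)F`. It stands directly on C6, an atom that gains a bond in this step, and next to nothing else that reacts except through C6. The drawings also fix what must happen: H9 passes from B9 to C6 and H1 passes from N1 to O2, with two bonds forming and two breaking.

What could be said of the barrier from this alone? The forecaster reasoned that hydride delivery to C6 would set the barrier. It expected the five ring fluorines to draw electron density out of the ring and make C6 more positive. It argued that those fluorines should also stabilise the partly alkoxide-like oxygen. It thought that the 3-methoxyphenyl ring would stay close to plain phenyl and add no such activation. The forecaster concluded that the pentafluorophenyl member would have the lower barrier by a moderate margin.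

The level is ωB97M-V/def2-TZVP//B3LYP-D3(BJ)/def2-SVP in the gas phase and the energies are given in electronic energy, unless something else is named; a barrier is counted from the separated molecules. On the direction of the effect, the blind forecast that the pentafluorophenyl member would have the lower barrier holds: the barrier in electronic energy above the separated molecules at ωB97M-V/def2-TZVP//B3LYP-D3(BJ)/def2-SVP in the gas phase for the pentafluorophenyl member, 0.2 kcal/mol, is lower than that for the 3-methoxyphenyl member, 3.8 kcal/mol. Between the two members, the barrier in electronic energy above the separated molecules at ωB97M-V/def2-TZVP//B3LYP-D3(BJ)/def2-SVP in the gas phase of the pentafluorophenyl member lies 3.6 kcal/mol below that of the 3-methoxyphenyl member. As for the size of that gap, the blind forecast of 3.0 kcal/mol for the gap by which the pentafluorophenyl member would lie below the other, both barriers taken in electronic energy above the separated molecules at ωB97M-V/def2-TZVP//B3LYP-D3(BJ)/def2-SVP in the gas phase, came out 0.6 kcal/mol too small, which counts as a hit.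

A barrier alone leaves the transition states unseen. By bond order is meant the Wiberg bond order in the IAO basis, at B3LYP-D3(BJ)/def2-SVP. How far has each one come? The transition state is early in both members. On average the four forming and breaking bonds stand at 35% of their change in bond order at the transition state of the 3-methoxyphenyl member, and on average the four forming and breaking bonds stand at 30% of their change in bond order at the transition state of the pentafluorophenyl member.

The changed ring stands on C6. The bond to ask about next is H9-C6. H9-C6 at the transition state of the pentafluorophenyl member, 1.46 Å, is longer than that bond at the transition state of the 3-methoxyphenyl member, 1.41 Å. And B9-H9, the bond that H9 leaves? B9-H9 at the transition state of the 3-methoxyphenyl member, 1.36 Å, and that bond at the transition state of the pentafluorophenyl member, 1.34 Å, are about the same. What of H1-N1, at the other end of the ring of moving atoms? The two transition states show H1-N1 at 1.12 Å at the transition state of the 3-methoxyphenyl member and H1-N1 at 1.09 Å at the transition state of the pentafluorophenyl member.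

Within each transition state, which bonds have moved the furthest? H9-C6 is further along than H1-N1 at the transition state of the 3-methoxyphenyl member, and H1-O2 and H1-N1 are about equally far along at the transition state of the 3-methoxyphenyl member. H9-C6 is further along than H1-N1 at the transition state of the pentafluorophenyl member, and at the transition state of the pentafluorophenyl member, H1-N1 and H1-O2 are about equally far along. B9-H9 is further along than H1-N1 at the transition state of the 3-methoxyphenyl member, and B9-H9 is further along than H1-N1 at the transition state of the pentafluorophenyl member.

How evenly do the four bonds change? The synchronicity at the transition state of the pentafluorophenyl member, 0.76, is smaller than that at the transition state of the 3-methoxyphenyl member, 0.84. Where does each step end? The reaction energy in electronic energy between the separate, relaxed molecules of the two sides at ωB97M-V/def2-TZVP//B3LYP-D3(BJ)/def2-SVP in the gas phase for the pentafluorophenyl member, -32.0 kcal/mol, is lower than that for the 3-methoxyphenyl member, -25.1 kcal/mol.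

One distance remains: what of H1-O2, where H1 arrives? H1-O2 at the transition state of the pentafluorophenyl member, 1.51 Å, is longer than that bond at the transition state of the 3-methoxyphenyl member, 1.41 Å. Does the barrier go along with the H1-O2 distance at the transition state here?

In this pair the lower barrier in electronic energy above the separated molecules at ωB97M-V/def2-TZVP//B3LYP-D3(BJ)/def2-SVP in the gas phase goes with the longer H1-O2 distance at the transition state.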